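Notes on one ring closure, forecast first. The forecaster could see the structures, the bonds that change, the level and the medium; it could see no number of the calculation.

Reaction as drawn: `c1ccccc1C([C@@H]1[C@@H](C2CCN1CC2)[N:4](CCC[CH2:3][Br:7])CCCc1c(cccc1)Cl)c1ccccc1>>C1C[N+:4]([CH2:3]C1)([C@H]1[C@@H](C(c2ccccc2)c2ccccc2)N2CCC1CC2)CCCc1ccccc1Cl.[Br-:7]`. As drawn, the step is a ring closure in which an amine expels bromide from its own chain. In the reactant N4 carries three carbon groups, and one of them is the four-carbon chain with bromine on its terminal carbon C3. N4-C3 forms and C3-Br7 breaks. The product cation holds a new five-membered ring of one nitrogen and four carbons, and bromide stands apart from it as the anion.

The forecaster reasoned that a neutral molecule would become a separated charge pair, and that the barrier would come from the cost of that separation in the gas phase. The forecaster expected bromide's good leaving ability to offset that cost. It expected the same from the unhindered primary carbon at C3 and the small entropy loss of a ring closure. The polarizable framework should also help the separated charges. Against this, the forecaster judged that the large groups on N4 would add free energy cost. It reasoned that the short tether would bend the attack away from a straight line. Freezing the chain's rotors should add a further cost. From that balance the forecaster inferred its barrier.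

For the geometry, the forecaster reasoned that the ionic product would lie high. It argued that bromide would have to depart substantially before the charge pair was stabilized. It expected C3-Br7 to be heavily stretched. It expected N4-C3 to be fairly short but well longer than a finished bond. The forecaster thought the closing ring and the groups around N4 would keep that bond from tightening further.

Now the calculation. The origin of both geometries and energies is OrbMol v2 (a neural network potential). Gas-phase free energy (low modes after Grimme, 1 atm and 298 K) is meant, counted from the minimum on the reactant side.

This ring closure comes out with a barrier of 29.4 kcal/mol. The blind forecast of 25.0 kcal/mol for the barrier ended up 4.4 kcal/mol too low. For the step as a whole the computation shows a reaction energy of 11.3 kcal/mol from the first minimum to the last, where the products stay together as an ion pair. A single starting conformer underlies the barrier.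

Bonds next. GFN2-xTB provided the Wiberg bond orders. The optimised structure shows N4-C3 with a bond order of 0.30 at the transition state and C3-Br7 with a bond order of 0.58.

Then the lengths, forming bond first. The computed geometry has N4-C3 measuring 2.09 Å at the saddle point. The forecast of 2.08 Å for N4-C3 was 0.01 Å too short. For comparison, the finished ring has an N4-C3 length of 1.51 Å at the end of the path.

Now the breaking bond. The reactant shows a C3-Br7 distance of 1.95 Å in the path's first minimum. Its stretched counterpart is C3-Br7 at 2.47 Å in the transition state. The forecast of 2.55 Å for C3-Br7 ended up 0.08 Å too long. The potential imitates ωB97M-V/def2-TZVPD. The uphill reaction energy belongs to the gas phase. A polar solvent stabilises the ammonium and bromide ions, and there such a ring closure runs downhill.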